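Looking at `CO[C@H]1[C@@H](O)[C@H](O)[C@@H](NC(C)=O)[C@H](O)C[N@+:9]1([CH2:4][CH:5]=[CH2:2])[O-:7]>>CO[C@H]1[C@@H](O)[C@H](O)[C@@H](NC(C)=O)[C@H](O)C[N:9]1[O:7][CH2:2][CH:5]=[CH2:4]`, the forecaster thought about the charges: cancelling them in the product should make for a low intrinsic barrier. Read left to right, the step is a [2,3]-sigmatropic shift of an N-allyl amine oxide. The seven-membered ring carries three hydroxyl groups, an acetamide group and a methoxy group. O7 bears a formal negative charge and N9 a formal positive one, and both are neutral in the product. The allyl group stands on N9 through C4. C2-O7 forms, C4-N9 breaks, C2-C5 drops to a single bond and C5-C4 rises to a double bond.

The forecaster reasoned that the ring hydroxyl groups would donate to O7 in the reactant. Since O7 should lose much of its charge at the transition state, that binding would be partly lost and the barrier should go up. Against that, the forecaster expected some relief at the substituted nitrogen as C4-N9 lengthened. It reasoned that the neighbouring carbon with its methoxy group would pull electrons and make nitrogen a better leaving centre. The forecaster weighed these effects against each other to reach one figure for the barrier. The forecaster expected C4-N9 to stretch, with charge flowing from O7 through the allyl unit to N9. The forecaster expected C2-O7 to be long at the transition state, and it expected that bond to be slightly longer than C4-N9.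

All is gas phase and electronic energy, with the minimum at the reactant end of the path as the zero, save where noted. The source of geometries and energies is the neural network potential OrbMol v2. Now the height of the step. The calculation gives a 23.4 kcal/mol barrier. The blind forecast of 21.0 kcal/mol for the barrier lies 2.4 kcal/mol under the calculated value. The step as a whole comes with a -9.5 kcal/mol reaction energy between the minima at the two ends of the path. Only one starting conformer was followed.

Now the structure at the top. The Wiberg bond orders come from GFN2-xTB. Across the allyl unit the saddle point has a C5-C4 bond order of 1.47 at the transition state and a C2-C5 bond order of 1.46. The bonds to oxygen and nitrogen there show a C2-O7 bond order of 0.39 and a C4-N9 bond order of 0.35.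

Next, the bond to nitrogen in real distances. The reference here is C4-N9 measuring 1.52 Å at the reactant end of the path. Then comes C4-N9 measuring 2.04 Å at the transition state. The forecast of 2.00 Å for C4-N9 is 0.04 Å shorter than the calculated value.

Now the bond to oxygen. Its reference is C2-O7 measuring 1.43 Å at the product end of the path. Then comes C2-O7 measuring 2.00 Å at the transition state. The forecast of 2.10 Å for C2-O7 is 0.10 Å longer than the calculated value. The potential learned to reproduce ωB97M-V/def2-TZVPD energies and forces. To match DFT on steps of this kind, the energy of the saddle point was lowered by three tenths of a kcal/mol.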